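What is the barrier of `Cl[C:5]1=[CH:8]C[CH:2]=[CH:1]1.C/[N:6]=[CH:7]/c1cccc(C#N)c1>>C[N:6]1[C@@H:8]2C[C@@H:2]([CH:1]=[C:5]2Cl)[C@@H:7]1c1cccc(C#N)c1`, and how does its value depend on the kind of energy quoted?

In the five-membered ring of the first molecule, C5 bears the chlorine atom and is double-bonded to C8, while C1 is double-bonded to C2 and a methylene group links C2 to C8. In the imine, N6 bears a methyl group and C7 bears a phenyl ring with a cyano group in the meta position. C2-C7 and C8-N6 form, and C7-N6 drops to a single bond. C1-C5 gains double-bond character, while C2-C1 and C5-C8 drop to single bonds. As drawn, from left to right, this step is a hetero-Diels-Alder reaction of a diene with a heterodienophile. The transition state is exo, and its reacting atoms form a ring of six atoms.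

The forecaster reasoned that a neutral imine was a poor partner for a diene. The forecaster mistakenly thought that the nitrogen lone pair raised the imine's acceptor level, though that lone pair is orthogonal to the pi system and does not donate into it. The meta cyano group should lower that level a little, and the chlorine should slightly deactivate the diene. The forecaster argued that a ring holding the diene termini close would keep the barrier down despite the weak partner. The step should run downhill, the forecaster reasoned, with two pi bonds traded for two single bonds. The forecaster judged that the bridged product and the lost conjugation between imine and aryl ring would temper that gain.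

For the numbers that come next, here the level is ωB97M-V/def2-TZVP//B3LYP-D3(BJ)/def2-SVP in the gas phase, energies are told in electronic energy and a barrier is measured from the separated molecules, save where something else is named. The calculation gives a barrier of 22.6 kcal/mol in electronic energy above the separated molecules at ωB97M-V/def2-TZVP//B3LYP-D3(BJ)/def2-SVP in the gas phase. The blind forecast of 22.0 kcal/mol for the barrier in electronic energy above the separated molecules at ωB97M-V/def2-TZVP//B3LYP-D3(BJ)/def2-SVP in the gas phase lies 0.6 kcal/mol under the calculated value and counts as a hit.

The next kind of energy brings a barrier of 24.6 kcal/mol in electronic energy with zero-point energy above the separated molecules at ωB97M-V/def2-TZVP//B3LYP-D3(BJ)/def2-SVP in the gas phase. Enthalpy comes after it, with a barrier of 23.8 kcal/mol in enthalpy above the separated molecules at ωB97M-V/def2-TZVP//B3LYP-D3(BJ)/def2-SVP in the gas phase.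

The free energy of activation is the difference in free energy between the saddle point and the starting molecules, the quantity that enters the rate of a step. The harmonic treatment yields a barrier of 38.5 kcal/mol in free energy (harmonic, 1 atm) above the separated molecules at ωB97M-V/def2-TZVP//B3LYP-D3(BJ)/def2-SVP in the gas phase. The Grimme treatment of the low modes yields a barrier of 39.3 kcal/mol in free energy (low modes after Grimme, 1 atm) above the separated molecules at ωB97M-V/def2-TZVP//B3LYP-D3(BJ)/def2-SVP in the gas phase. The change of standard state gives a barrier of 36.6 kcal/mol in free energy (harmonic, 1 M) above the separated molecules at ωB97M-V/def2-TZVP//B3LYP-D3(BJ)/def2-SVP in the gas phase and, with the Grimme low modes, a barrier of 37.4 kcal/mol in free energy (low modes after Grimme, 1 M) above the separated molecules at ωB97M-V/def2-TZVP//B3LYP-D3(BJ)/def2-SVP in the gas phase.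

The path ends on a reaction energy that comes to -12.3 kcal/mol in electronic energy between the minima at the two ends of the path at ωB97M-V/def2-TZVP//B3LYP-D3(BJ)/def2-SVP in the gas phase. The geometry method assigns it a reaction energy that comes to -8.5 kcal/mol in electronic energy between the minima at the two ends of the path at B3LYP-D3(BJ)/def2-SVP in the gas phase. The two sides also differ by a reaction energy that comes to -18.5 kcal/mol in electronic energy between the separate, relaxed molecules of the two sides at ωB97M-V/def2-TZVP//B3LYP-D3(BJ)/def2-SVP in the gas phase. The blind forecast of -20.0 kcal/mol for the reaction energy in electronic energy between the separate, relaxed molecules of the two sides at ωB97M-V/def2-TZVP//B3LYP-D3(BJ)/def2-SVP in the gas phase lies 1.5 kcal/mol under the calculated value and counts as a hit.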